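`F[C:2](F)(F)[S@+:3]([CH2-:8])[CH2:1][CH3:4]>>F[C:2](F)(F)[S:3][CH3:8].[CH2:1]=[CH2:4]`

`C1COC([S@@+:3]([CH2-:8])[CH2:1][CH3:4])O1>>C1COC([S:3][CH3:8])O1.[CH2:1]=[CH2:4]`

As drawn, from left to right, either reaction is an alpha',beta elimination of a free sulfonium ylide over five centres, the ylide carbon taking the beta hydrogen, giving an alkene and a sulfide.

One group separates the two reactions: the trifluoromethyl member has a trifluoromethyl group on S3, and the 1,3-dioxolan-2-yl member has a 1,3-dioxolan-2-yl group there. The 1,3-dioxolan-2-yl group is a saturated ring of five atoms, three carbons and two oxygens, attached through the carbon between the two oxygens. Apart from this group and the handedness at S3, which does not affect the barriers, the two reactants are drawn alike. S3 carries a formal positive charge, and the methylene carbon C8 bonded to it carries a formal negative charge. S3 also bears an ethyl group, with C1 bonded to S3 and with H4 on the methyl carbon C4. In both members the C8-H4 bond forms, the C4-H4 bond breaks, the C1-S3 bond breaks, and C4-C1 rises to a double bond. The changed group stands directly on S3, an atom that loses a bond. The products are ethene, made up of C1 and C4, and a neutral sulfide in which S3 keeps the changed group and C8 is a methyl carbon.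

One set of geometries, from the gas phase, serves both media; all barriers here are electronic energies from one level, B3LYP-D3(BJ)/def2-SVP; the zero of both barriers is the reactant at its lowest located minimum; two barriers that lie 1.0 kcal/mol or less apart count as too close to call.

The trifluoromethyl member's barrier stands at 13.3 kcal/mol and the 1,3-dioxolan-2-yl member's at 12.9 kcal/mol in the gas phase, a gap of 0.4 kcal/mol: too close to call.

In a conductor-like polarizable continuum model of toluene the calculation gives 14.2 kcal/mol for the trifluoromethyl member and 12.8 kcal/mol for the 1,3-dioxolan-2-yl member; the 1,3-dioxolan-2-yl member's is the lower by 1.4 kcal/mol.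

The trifluoromethyl member's barrier moves by +0.9 kcal/mol from the gas phase to the conductor-like model of toluene, the 1,3-dioxolan-2-yl member's by -0.1 kcal/mol: the gap (the 1,3-dioxolan-2-yl member's barrier less the trifluoromethyl member's) goes from -0.4 kcal/mol to -1.4 kcal/mol and so moves by 1.0 kcal/mol.

Across 45 counted pairs of 38 reactions in this class, barriers move by 0.5 kcal/mol in the median, gaps by 0.2 kcal/mol, each taken without its sign; in eight of ten pairs the gap moves by 0.6 kcal/mol at most; taken over the 24 pairs whose gap is called in the gas phase: the same order in the conductor-like model of toluene in 22, the other order in none, too close to call in 2; the class's count takes in this pair too.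

When a further pair of the class is taken up, take the gap in the gas phase as the estimate of the gap in the conductor-like model of toluene, usually to within 0.6 kcal/mol; against a gap's 0.2 kcal/mol, a barrier's own median move is 0.5 kcal/mol: twice as much or more; none of these numbers says how accurate the continuum model is.

Worked on this pair: a move of 1.0 kcal/mol, beyond the allowance of 0.6 kcal/mol; in the gas phase the two are too close to call; in the conductor-like model of toluene the 1,3-dioxolan-2-yl member has the lower barrier.

How often such an estimate holds was counted on some computed cases of the class; for further cases it may hold less often.

The gas-phase barriers are better taken from ωB97M-V/def2-TZVP, which on the same geometries gives 21.9 kcal/mol for the trifluoromethyl member and 20.8 kcal/mol for the 1,3-dioxolan-2-yl member.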